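At the reactant end of the path every bond is still intact, and all there is to read is one neutral molecule, `O=[c:8]1[o:9][c:5](-c2ccc(C3CCC3)o2)[n:6][s:3]1`. The reactant is a five-membered ring holding one sulfur, one nitrogen, one oxygen and two carbons, and it carries a furan. Going round the ring by label: sulfur S3, carbonyl carbon C8, oxygen O9, carbon C5, nitrogen N6, and back to the sulfur. The whole step, with those labels carried across, is `O=[c:8]1[o:9][c:5](-c2ccc(C3CCC3)o2)[n:6][s:3]1>>O=[C:8]=[O:9].c1cc([C:5]#[N+:6][S-:3])oc1C1CCC1`. As drawn, from left to right, this step is a loss of carbon dioxide from a 1,3,4-oxathiazol-2-one to a nitrile sulfide.

Now the bookkeeping, the way I go through any ring I plan to take apart. C8 is the carbonyl carbon: it carries a double-bonded oxygen outside the ring, and its ring neighbours are S3 and O9. C5 carries the furan, attached through the furan carbon next to the furan oxygen. The other carbon next to that furan oxygen carries a cyclobutyl group, a four-membered ring of carbons. N6, S3 and O9 carry no substituent, and no ring atom carries a hydrogen.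

Two bonds break: C5-O9 and S3-C8. Cutting those two splits the ring into two fragments, and no bond is drawn between atoms that started apart. One fragment holds C8, O9 and the carbonyl oxygen, and that is carbon dioxide, `O=[C:8]=[O:9]`. Inside it, C8-O9 rises to a double bond, which leaves the carbon with two double bonds to oxygen. The other fragment holds C5, N6 and S3, with the furan still on C5, and that is `[S-:3][N+:6]#[C:5]c1ccc(C2CCC2)o1`. C5-N6 is drawn double in the ring and triple in this product. The bond between nitrogen and sulfur stays in place through the step. The product is drawn with a positive charge on N6 and a negative charge on S3, and S3 is now the end atom of the chain. The furan and its cyclobutyl group are drawn alike on both sides.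

A bond's progress is the share made of its change in Wiberg bond order from end to end of the path; the energies, electronic, in the gas phase, at B3LYP-D3(BJ)/def2-SVP, count from the minimum at the reactant end of the path. The barrier comes to 34.6 kcal/mol, the reaction energy to +7.6 kcal/mol. The saddle point has C5-O9 at 2.04 Å (bond order 0.27) and S3-C8 at 2.18 Å (bond order 0.54). At the saddle point the two breaking bonds have come 61% of their way on the mean; its class, 237 steps computed alike, has a median of 62%, with eight of ten from 61% to 63%: this step lies at the lower edge of that span, within a point of its end. These steps split at their median reaction energy, +8.3 kcal/mol: the less uphill half has its saddle points at a median of 62%, the other half at 62%: within a point of each other: in this class the two halves do not part; this step is of the less uphill half. Three classes computed alike, in the order of their median reaction energies, each with that median and with the median of how far the bonds have come at its saddle points: a Diels-Alder reaction with an alkyne as the dienophile, 78 steps: -54.9 kcal/mol, 29%; a 1,3-dipolar cycloaddition of a diazo compound to a nitrile, 61 steps: -9.4 kcal/mol, 33%; this step's class, 237 steps: +8.3 kcal/mol, 62%. Over the steps of this step's class the bond in C5-O9's place is the further along at the saddle point in 100 of every 100, the one in S3-C8's place in 0; in 0 the two are level or no call can be made; in this step C5-O9 is the further along. A next step of this step's class has one point to allow for around the class's median: eight of ten or more of its steps keep within that. With the geometries unchanged, a better level, ωB97M-V/def2-TZVP, gives this step a barrier of 42.2 kcal/mol and a reaction energy of +17.4 kcal/mol. At ωB97M-V/def2-TZVP the median reaction energy for this step's class would be about +17 kcal/mol in place of +8.3 kcal/mol.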